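The bonds to make and break in `CC(C)C[C:2]1([N+:7](=[O:8])[O-:5])CCC[CH2:9]1>>CC(C)C[C:2]1=[CH:9]CCC1.[N:7](=[O:8])[OH:5]`: H9-O5 forms, H9-C9 and C2-N7 break. As drawn, from left to right, this step is a five-centre loss of nitrous acid from a nitroalkane.

The reactant is `CC(C)C[C:2]1([N+:7](=[O:8])[O-:5])CCC[CH2:9]1`, a cyclopentane, so five carbons in the ring. C2 is the ring carbon with the two substituents: the nitro group, attached through N7, and an isobutyl group, attached through its methylene end. C2 has no hydrogen. C9 is a ring methylene bonded directly to C2, and H9 is one of its two hydrogens. Note the drawing of the nitro group: N7 has a formal positive charge, O8 is double-bonded to N7, and O5 is single-bonded to N7 with a formal negative charge. Worth tracing the reacting atoms in bonded sequence: H9 on C9, C9 on C2, C2 on N7, N7 on O5, and O5 is the atom that takes H9.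

Two molecules come out. In `CC(C)C[C:2]1=[CH:9]CCC1`, a cyclopentene, the C9-C2 bond rises to a double bond; C2 now bears the isobutyl group and C9 bears one hydrogen. In `[O:8]=[N:7][OH:5]`, the nitrous acid, O5 now bears the former H9, and neither N7 nor O5 has a formal charge.

One level throughout, B3LYP-D3(BJ)/def2-SVP, geometries and harmonic frequencies included; 298.15 K, an ideal gas at 1 atm; in this class one molecule passes through the saddle point; each barrier is taken from the reactant at its lowest located minimum. Zero-point energy, thermal enthalpy and entropy all change on the way up; the first two changes, and minus the temperature times the third, make the electronic barrier a free energy of activation. The electronic barrier of this step, 40.1 kcal/mol, becomes 34.1 kcal/mol in free energy: the correction amounts to -6.0 kcal/mol. A lone molecule gives up neither its translation nor much of its rotation on the way up, so the entropy term stays small: -1.1 kcal/mol. The class is counted over 94 steps: their median correction is -5.3 kcal/mol, and four in five of them fall between -6.4 kcal/mol and -4.5 kcal/mol; the step told here lies inside that range. The rule to carry over: electronic barrier less 5.3 kcal/mol gives the barrier in free energy, within 1.1 kcal/mol for at least four in five counted steps. Applied here the rule yields 34.8 kcal/mol, the calculation 34.1 kcal/mol; that leaves 0.7 kcal/mol, which is inside the margin.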